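I start with what is drawn. The reactant is `O=CCOC=O`, with labels `O=C[CH2:7][O:9][CH:5]=[O:8]`. C7 carries H7, an unlabelled aldehyde group and the ester oxygen O9. O9 links C7 to the formyl carbon C5. C5 carries H5 and the carbonyl oxygen O8. The products are `[C-]#[O+]`, `[H][H]` and `O=CC=O`, three fragments out of one molecule.

Now I list the bonds. H7-H5 forms. C5-H5 breaks. C7-H7 breaks. O9-C5 breaks. C7-O9 rises to a double bond, and that gives the second carbonyl group of the dialdehyde. C5-O8 rises to a triple bond in carbon monoxide. The atoms H7, C7, O9, C5 and H5 make a ring of five at the transition state. O8 stays outside it, attached to C5.

What would one expect from the structures alone? The forecaster reasoned that H7 is the protic partner, flanked by a carbonyl group and an oxygen. It reasoned that H5 becomes hydridic as O9-C5 stretches. The forecaster thought that pairing two such hydrogens across a small ring with charge separation should be among the costliest thermal steps of a closed-shell molecule, so it expected a very high barrier. On the sequence, the forecaster argued that H5 should be the mobile atom, so C5-H5 was expected to change before C7-H7. The forecaster judged that hydrogen transfer would shape the transition state, so it expected a central one. It also expected the hydrogen pairing to finish and O9-C5 to complete its breaking afterwards, so the path should run in two stages.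

I commit to the conventions and then walk the path. For the energies, what follows is electronic energy at B3LYP-D3(BJ)/def2-SVP in the gas phase wherever nothing else is named, with each barrier counted from the minimum at the reactant end of the path. For the bonding, charges are IAO charges and bond orders are Wiberg bond orders in the IAO basis.

Where is the top? I look for it along the stretch: the transition state lies at 48% of the stretch of the path in which the bonds change. The point next to it is the one to inspect, with my eye on the two hydrogens and on the link between O9 and C5: at 50% of the stretch of the path in which the bonds change the electronic energy at B3LYP-D3(BJ)/def2-SVP in the gas phase is 70.8 kcal/mol above the minimum at the reactant end of the path, with H7-H5 at 0.89 Å (bond order 0.58), C5-H5 at 1.59 Å (0.30), C7-H7 at 1.67 Å (0.26), O9-C5 at 1.89 Å (0.38).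

How high is the top itself? The path has a barrier of 70.9 kcal/mol in electronic energy above the minimum at the reactant end of the path at B3LYP-D3(BJ)/def2-SVP in the gas phase. On the same geometry the second method yields a barrier of 73.4 kcal/mol in electronic energy above the minimum at the reactant end of the path at ωB97M-V/def2-TZVP//B3LYP-D3(BJ)/def2-SVP in the gas phase. On the height: the blind forecast of 78.0 kcal/mol for the barrier in electronic energy above the minimum at the reactant end of the path at B3LYP-D3(BJ)/def2-SVP in the gas phase came out 7.1 kcal/mol too high.

Next I ask how the two bonds from carbon to hydrogen are timed. C7-H7 reaches half of its change at 40% of the stretch of the path in which the bonds change. C5-H5 reaches half of its change at 42% of that stretch. As for their sequence, the blind forecast that C5-H5 would change before C7-H7 along the path does not hold: along the path C7-H7 and C5-H5 change together.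

The position of the saddle point is my next question. The forecast that the transition state would be central does not hold: judged by how far the bond changes have come, the transition state is late.

Now I go to the product end. There I check whether the three fragments stand apart, and what the energy is: at 98% of the stretch of the path in which the bonds change the electronic energy at B3LYP-D3(BJ)/def2-SVP in the gas phase is 54.3 kcal/mol above the minimum at the reactant end of the path, with H7-H5 at 0.80 Å (bond order 0.93), C5-H5 at 2.16 Å (0.05), C7-H7 at 2.43 Å (0.02), O9-C5 at 2.21 Å (0.10).

One question is left, the shape of the whole path. The blind forecast that the path would run in two stages does not hold: the path runs in one stage.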